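`CCC[CH:9]1[CH2:5][O:1][CH2:8]1`

Two ring bonds have to go: C9-C5 breaks and O1-C8 breaks. The other pair of ring bonds stays, and each changes its character: C9-C8 rises to a double bond, and C5-O1 rises to a double bond. The starting material, `CCC[CH:9]1[CH2:5][O:1][CH2:8]1`, is an oxetane whose ring holds O1, the methylene carbons C5 and C8, and C9, the carbon that bears the propyl chain. Cutting the ring across in this way leaves two fragments, the alkene `[CH2:8]=[CH:9]CCC` and formaldehyde, `[CH2:5]=[O:1]`. The propyl chain takes no part in any of these changes. At the saddle point the reacting atoms form a ring of four atoms, O1, C5, C9 and C8.

The case is of interest here as an example of how a computed barrier depends on the level at which it is quoted. The saddle point and the minima on both sides of it were optimised at B3LYP-D3(BJ)/def2-SVP in the gas phase; the remaining levels are single points on those geometries. How high is the barrier at the geometry's own level? What does the dispersion term contribute to it? And what does a single point with another functional and another basis set give?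

A word on convention comes before any energy: barriers are counted from the minimum at the reactant end of the path; unless something else is named they are given in electronic energy, in the gas phase, at B3LYP-D3(BJ)/def2-SVP. For the ring cleavage itself, on the geometries optimised at B3LYP-D3(BJ)/def2-SVP, the saddle point's and those of the minima on both sides, the barrier in electronic energy above the minimum at the reactant end of the path in the gas phase comes to 68.5 kcal/mol at B3LYP-D3(BJ)/def2-SVP, 69.0 kcal/mol at B3LYP/def2-SVP and 70.3 kcal/mol at ωB97M-V/def2-TZVP. The dispersion term can be isolated within this set of values: at B3LYP-D3(BJ)/def2-SVP, in electronic energy, the D3(BJ) dispersion term moves the barrier, counted from the minimum at the reactant end of the path, by 0.5 kcal/mol, which counts as about the same. For the third level the calculation shows that going from B3LYP-D3(BJ)/def2-SVP to ωB97M-V/def2-TZVP//B3LYP-D3(BJ)/def2-SVP, in electronic energy in the gas phase, raises the barrier, counted from the minimum at the reactant end of the path, by 1.8 kcal/mol.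

The reaction energy was evaluated in the same manner. At the geometry's own level the cleavage has a reaction energy of 6.6 kcal/mol in electronic energy between the minima at the two ends of the path at B3LYP-D3(BJ)/def2-SVP in the gas phase. With the dispersion term left out, the result is a reaction energy of 6.6 kcal/mol in electronic energy between the minima at the two ends of the path at B3LYP/def2-SVP//B3LYP-D3(BJ)/def2-SVP in the gas phase. The single point at the remaining level yields a reaction energy of 8.7 kcal/mol in electronic energy between the minima at the two ends of the path at ωB97M-V/def2-TZVP//B3LYP-D3(BJ)/def2-SVP in the gas phase.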